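Two bonds have to be made and two broken in `[BH3-:8][NH3+:5].N#Cc1ccc(C[CH:1]=[O:3])cc1>>[BH2:8][NH2:5].N#Cc1ccc(C[CH2:1][OH:3])cc1`: H5-O3 and H8-C1 form, H5-N5 and B8-H8 break. As drawn, from left to right, this step is a transfer of two hydrogens from an amine borane to a carbonyl group. On the left stands `[BH3-:8][NH3+:5]`, in which B8 carries a formal negative charge and N5 a formal positive charge, each of the two atoms bearing three hydrogens. Its partner `N#Cc1ccc(C[CH:1]=[O:3])cc1` is an aldehyde: a benzene ring bears a cyano group and, para to it, a methylene group attached to the carbonyl carbon C1, whose oxygen is O3. On the right stand `[BH2:8][NH2:5]`, an aminoborane with two hydrogens on each of B8 and N5 and with both atoms free of formal charge, and `N#Cc1ccc(C[CH2:1][OH:3])cc1`, a primary alcohol. H8 is a hydrogen of boron on the left and a hydrogen of C1 on the right; H5 is a hydrogen of nitrogen on the left and the hydroxyl hydrogen on O3 on the right. The two hydrogens that are lost stand on the bonded pair B8 and N5, and the two atoms that receive them are the bonded pair C1 and O3. C1-O3 drops to a single bond in the same step. C1 keeps its aldehyde hydrogen and carries two hydrogens on the right. Throughout this class two molecules become two others; the two reaction energies told here are taken between the separate, relaxed molecules of the two sides, as the product side's energy less the reactant side's; geometries, harmonic frequencies and energies are all computed at B3LYP-D3(BJ)/def2-SVP in the gas phase. A correction of +2.0 kcal/mol leads from this step's reaction energy of -24.0 kcal/mol in electronic energy to -22.0 kcal/mol with zero-point energy. The correction is a change in zero-point energy, the energy that every vibration keeps even at absolute zero: the product side's less the reactant side's. Whatever the class, over 2,071 computed steps in which two molecules become two others, the largest with 23 non-hydrogen atoms, the median correction is +1.2 kcal/mol, four in five from -0.2 kcal/mol to +1.8 kcal/mol; for a similar step of a class not counted here: add 1.2 kcal/mol to its electronic reaction energy; margin 1.4 kcal/mol. A step run backwards has the opposite correction, though, so that estimate holds only for steps like those counted. +1.7 kcal/mol is the median correction of 296 counted steps of this one class; four in five of them lie from +1.1 kcal/mol to +2.2 kcal/mol; this step's own correction lies inside that range. The reaction energy with zero-point energy of a further step of this class is estimated by its electronic reaction energy plus 1.7 kcal/mol, the margin being 0.6 kcal/mol (how far that range reaches from its median); it is the correction's spread that the margin measures: how accurate the reaction energy is at this level is another matter. For this step the count of molecules alone leads to -22.8 kcal/mol, the calculation to -22.0 kcal/mol: a gap of 0.8 kcal/mol, inside the count's margin of 1.4 kcal/mol. The class's rule on this step: -24.0 kcal/mol plus 1.7 kcal/mol gives -22.3 kcal/mol, 0.3 kcal/mol from the computed -22.0 kcal/mol, inside the class's margin of 0.6 kcal/mol; the nearer estimate is the class's.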